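The forecaster could see the two drawn molecules, the product, the list of bonds that change, and the method by name; of the calculation's own results it saw nothing. To fix names, partner A is `[CH2:1]=[CH:5][C:4](=[CH2:8])C`, which bears C1, C4, C5 and C8, and partner B is `CO/[CH:7]=[CH:2]/C#N`, which bears C2 and C7. From the drawing alone the job is plain. C1-C2 forms and C8-C7 forms, so a cyclohexene results. C4 carries a methyl group, C2 carries the cyano group and C7 carries the methoxy group. In the product the methoxy and cyano groups sit on neighbouring ring carbons.

On the barrier, the forecaster reasoned that the cyano group pulls electrons from C2 while the methoxy group pushes them into C7. It reasoned that this would leave the alkene a weaker match for the diene than a simple cyano alkene. The forecaster expected the barrier to sit above that of such a simple case, and it expected the cost of bringing two molecules together to come on top.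

On the geometry, the forecaster thought that the methyl group on C4 would make C1 the more nucleophilic end of the diene, which is probably mistaken, as a methyl group there favours C8. It expected C1-C2 to be the more advanced and the shorter of the two new bonds, since C2 was mistakenly thought to be where electron density flows in; the electrophilic end of this alkene is C7. It expected C8-C7 to lag and to be the longer one, since C7 was thought to be rich in electrons (mistakenly, as the electron-rich end of the alkene is C2) and close to the methyl group. The forecaster pictured both new bonds still stretched beyond their final length and the diene only partly reshaped, so it guessed a central transition state.

Now the calculation. The saddle point is exo, its reacting atoms form a ring of six atoms, and the path runs in one stage. The optimised structure shows a C1-C2 distance of 2.35 Å at the transition state. For that contact, the forecast of 2.22 Å for C1-C2 is 0.13 Å shorter than the calculated value and counts as a hit. On the methoxy side the same structure has a C8-C7 distance of 2.08 Å. The forecast of 2.31 Å for C8-C7 is 0.23 Å longer than the calculated value.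

How far has the bonding come at that point? A word on terms: by bond order is meant the Wiberg bond order in the IAO basis, by charge the IAO charge, at B3LYP-D3(BJ)/def2-SVP. In those terms C1-C2 stands at 33% of its change in bond order at the transition state, and C8-C7 stands at 46% of its change in bond order. The guess that C1-C2 would be the more advanced and the shorter of the two new bonds does not hold. Over the pair, on average the two forming bonds stand at 39% of their change in bond order. As to where the saddle point lies on the way, the blind forecast that the transition state would be central does not hold: the saddle point is early.

That leaves the height of the climb. For the energies, what follows is free energy (harmonic, 1 M) at ωB97M-V/def2-TZVP on geometries from B3LYP-D3(BJ)/def2-SVP in the gas phase wherever nothing else is named, with each barrier counted from the separated molecules. Splitting the electronic energy at the saddle point between the two molecules, the electronic distortion energy of partner B at B3LYP-D3(BJ)/def2-SVP in the gas phase, 14.7 kcal/mol, is smaller than that of partner A, 23.9 kcal/mol. Set against these costs is an electronic interaction energy of -18.5 kcal/mol between the two distorted partners at the transition state at B3LYP-D3(BJ)/def2-SVP in the gas phase. The climb itself comes out as a 38.3 kcal/mol barrier in free energy (harmonic, 1 M) above the separated molecules at ωB97M-V/def2-TZVP//B3LYP-D3(BJ)/def2-SVP in the gas phase. Against this figure, the blind forecast of 29.5 kcal/mol for the barrier in free energy (harmonic, 1 M) above the separated molecules at ωB97M-V/def2-TZVP//B3LYP-D3(BJ)/def2-SVP in the gas phase lies 8.8 kcal/mol under the calculated value.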